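Notes to self, reading the drawing: `[CH:8](CN(c1[c:2]c(OC)c(/N=C(\S)N[C@@H](C)c2ccc(cc2)F)cc1)C(=O)c1ccccc1F)=[CH2:1]>>c1c(c(OC)[c:2]2[C@@H:8]([CH2:1])CN(C(c3c(F)cccc3)=O)c2c1)/N=C(/N[C@H](c1ccc(cc1)F)C)S`. C2 is the ring carbon with the open valence, the radical centre. One of its ring neighbours carries the methoxy group, and the other carries the amide nitrogen. That nitrogen holds a fluorobenzoyl group and the allyl group. In the allyl group, a methylene joins the nitrogen to C8, the inner alkene carbon, and C1 is the terminal methylene. The sulfur-bearing side chain stands on the ring carbon beyond the methoxy carbon.

What happens here is a closure of a five-membered ring by an aryl radical at an allyl group.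

Bond changes: C8-C2 forms, and C1-C8 drops to a single bond. In the product, C1 is a radical methylene hanging off C8, outside the new ring. Nothing else is drawn as made or broken.

Open questions: how close are C8 and C2 in the transition structure? How far has C1-C8 moved from its alkene length there? How large is the barrier, and where does the step end?

The reactant has C1-C8 measuring 1.32 Å in the path's first minimum. The transition state shows a C8-C2 distance of 2.26 Å at the saddle point and a C1-C8 distance of 1.35 Å at the saddle. The optimised product has a C8-C2 distance of 1.51 Å at the path's product end and a C1-C8 distance of 1.48 Å at the product end.

Now the energies. The source of structures and energies is a neural network potential named OrbMol v2. For this step, the measure is gas-phase free energy (Grimme's treatment of low modes, 298 K, 1 atm), from the starting minimum. The ring closure costs a 5.2 kcal/mol barrier. For the whole step, the calculation finds a -31.2 kcal/mol reaction energy, from the first minimum to the last. The path was followed from one initial conformer. The potential approximates ωB97M-V/def2-TZVPD.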